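`C[C@:6]12C[C@H](C(N)=O)[C@H:7]([N:8]=[N:1]1)[N:4]=[N:5]2`

Two carbons of the reactant carry the reacting bonds, and they differ in what they bear as drawn: C6 has a methyl group and no hydrogen, whereas C7 has a hydrogen. Next to C7 stands a ring carbon bearing a carboxamide group and one hydrogen; next to C6 stands a methylene carbon, and these two ring carbons are bonded to each other. No substituent sits on any of the four ring nitrogens. The reaction as drawn is `C[C@:6]12C[C@H](C(N)=O)[C@H:7]([N:8]=[N:1]1)[N:4]=[N:5]2>>C[C:6]1=[N:1][N:8]=[CH:7][C@@H](C(N)=O)C1.[N:4]#[N:5]`. The step drawn here, read from left to right, is a retro-Diels-Alder loss of dinitrogen from the bicyclic adduct of an azine and an alkene.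

In the reactant, `C[C@:6]12C[C@H](C(N)=O)[C@H:7]([N:8]=[N:1]1)[N:4]=[N:5]2`, C6 and C7 are the bridgeheads, and three bridges of two atoms each join them: N1 and N8 with a double bond between them, N4 and N5 with a double bond between them, and the methylene carbon with the amide-bearing carbon. Each pair of bridges closes a ring of six atoms.

Two bonds break in this step: C6-N5 and N4-C7. Each runs from a bridgehead to a nitrogen of one and the same bridge, N5 on the side of C6 and N4 on the side of C7. The drawing shows no new connection between atoms that were unbonded in the reactant. The bridge of N4 and N5 leaves as dinitrogen, `[N:4]#[N:5]`, and the N5-N4 bond rises to a triple bond. In the other fragment, C6-N1 rises to a double bond, C7-N8 rises to a double bond, and N8-N1 drops to a single bond.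

The organic product, `C[C:6]1=[N:1][N:8]=[CH:7][C@@H](C(N)=O)C1`, is a single ring of six atoms, which runs C6, N1, N8, C7, the amide-bearing carbon, the methylene carbon. Counted from the drawing, C6 goes from four neighbours (the methyl carbon, the methylene carbon, N1 and N5) to three, and C7 goes from four neighbours (its hydrogen, the amide-bearing carbon, N8 and N4) to three. C6 keeps its methyl group and C7 its hydrogen. The carboxamide group stays on its carbon, and that carbon is the one stereocentre drawn in the product. The carbonyl and the nitrogen of that group take no part in the bonds that change as drawn.

A bond's progress is the share made of its change in Wiberg bond order from end to end of the path; the energies, electronic, in the gas phase, at B3LYP-D3(BJ)/def2-SVP, count from the minimum at the reactant end of the path. The step has a barrier of 9.4 kcal/mol and a reaction energy of -35.8 kcal/mol. The saddle point in numbers: C6-N5 1.82 Å (bond order 0.55) and N4-C7 1.79 Å (bond order 0.58). At the saddle point the two breaking bonds have come 42% of their way on the mean; its class, 376 steps computed alike, has a median of 39%, with eight of ten from 36% to 42%: this step lies at the upper edge of that span, within a point of its end. Cut in two at their median reaction energy, -35.3 kcal/mol, these steps stand so: the more downhill half has its saddle points at a median of 38%, the other half at 39%: within a point of each other: in this class the two halves do not part; this step is of the more downhill half. Over 167 classes computed alike the classes' saddle points lie at a median of 26% in the most downhill third of the classes, by their median reaction energies (-107.9 kcal/mol to -35.0 kcal/mol), of 39% in the middle third and of 51% in the third at the uphill end (-7.8 kcal/mol to +38.4 kcal/mol); this step's class, at -35.3 kcal/mol, stands in the first third; for related steps textbooks know this direction, the more downhill the earlier the saddle point, as the Hammond postulate. A next step of this step's class has 3 points to allow for around the class's median: eight of ten or more of its steps keep within that.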